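I start where any synthetic chemist starts, with the drawing, at the reactant end of the path. The two reacting molecules are the nitrone `C/[CH:8]=[N+:5](/C)[O-:9]` and the alkyne `COC(=O)C[C:4]#[C:7]C`. In the nitrone, C8 carries a methyl group and one hydrogen and is double-bonded to N5. N5 holds a second methyl group and the formal positive charge, and it is bonded to O9, which holds the formal negative charge. In the alkyne, C4 and C7 share the triple bond: C7 carries a methyl group, and C4 carries a methylene that leads on to an ester group. The whole change is drawn as `C/[CH:8]=[N+:5](/C)[O-:9].COC(=O)C[C:4]#[C:7]C>>COC(=O)C[C:4]1=[C:7](C)[O:9][N:5](C)[C@H:8]1C`. The step drawn here, read from left to right, is a 1,3-dipolar cycloaddition of a nitrone to an alkyne.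

Reading the right-hand side atom by atom, two bonds form, C8-C4 and O9-C7. The new ring holds five atoms: C4, C7, O9, N5 and C8. C8-N5 drops to a single bond, and C4-C7, a triple bond on the left, is a double bond on the right. The formal charges on N5 and O9 are gone. C8 is now a ring carbon that keeps its methyl group and its hydrogen, and N5 keeps its methyl group. The methyl group stays on C7 and the side chain with the ester stays on C4, so both ends of the old triple bond are ring atoms.

That is what the drawing gives me. The rest has to come from the calculation. Here the level is B3LYP-D3(BJ)/def2-SVP in the gas phase, energies are told in electronic energy and a barrier is measured from the complex of the two partners, save where something else is named. By bond order is meant the Wiberg bond order in the IAO basis.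

The atoms to watch are the two pairs that must bond, C8 with C4 and O9 with C7. For those pairs, the point at 23% of the stretch of the path in which the bonds change has an electronic energy at B3LYP-D3(BJ)/def2-SVP in the gas phase of 17.2 kcal/mol above the complex of the two partners, with 2.42 Å for C8-C4 (bond order 0.15), 2.30 Å for O9-C7 (0.15).

Where does the transition state lie? The transition state comes at 41% of the stretch of the path in which the bonds change. How high is the barrier there? The calculation gives a 20.2 kcal/mol barrier at B3LYP-D3(BJ)/def2-SVP in the gas phase, in electronic energy, above the complex of the two partners. Beside it stands a 22.3 kcal/mol barrier at ωB97M-V/def2-TZVP//B3LYP-D3(BJ)/def2-SVP in the gas phase, in electronic energy, above the complex of the two partners. Is this transition state early or late? Early or late is judged here by the bond orders: on average the two forming bonds have come 32% of their way at the transition state (early under 40%, late over 60%), which makes it early; the place on the way, in per cent of the stretch, is a second measure. Along the path the bonds change in one stage.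

Now look once more at C8-C4 and O9-C7, the two bonds that close the ring. For them, the point at 96% of the stretch of the path in which the bonds change has an electronic energy at B3LYP-D3(BJ)/def2-SVP in the gas phase of 23.3 kcal/mol below the complex of the two partners, with 1.58 Å for C8-C4 (bond order 0.93), 1.50 Å for O9-C7 (0.94). At 96% of that stretch the path is not yet at its end: the energy there lies 14.4 kcal/mol above the minimum at the product end of the path. The step as drawn has a -37.7 kcal/mol reaction energy at B3LYP-D3(BJ)/def2-SVP in the gas phase, in electronic energy, between the minima at the two ends of the path.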